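Notes on a pair with one swapped group. Start with the drawing of the first member: `CC[C:6]#[N+:3][CH2-:1].C/[CH:2]=[CH:4]\CC#N>>CC[C:6]1=[N:3][CH2:1][C@H:4](CC#N)[C@@H:2]1C`. The three-atom partner is `[CH2-:1][N+:3]#[C:6]CC`: C1 is a methylene end, N3 sits in the middle, and C6 carries an ethyl group. The alkene `C/[CH:2]=[CH:4]\CC#N` is drawn cis, with a methyl group on C2 and a cyanomethyl group on C4. C6-C2 forms, C1-C4 forms, C2-C4 drops to a single bond, and N3-C6 drops from a triple to a double bond. The product is `CCC1=NC[C@H](CC#N)[C@@H]1C`, with a five-membered ring.

The second member changes one thing: its alkene is `C/[CH:2]=[CH:4]\OC(F)(F)F`, and its product is `CC[C:6]1=[N:3][CH2:1][C@H:4](OC(F)(F)F)[C@@H:2]1C`. C4 now carries a trifluoromethoxy group, bound through oxygen. In the cyanomethyl member, the cyano group stands one saturated carbon away from C4. Either way the varied group sits directly on C4, an atom that gains a bond.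

The forecaster reasoned that the nitrile ylide would act as the nucleophilic partner. It argued that the barrier would hinge on how readily the alkene takes up electron density at C4. The forecaster expected the cyano group to pull inductively and make C4 a somewhat better acceptor. It reasoned that the oxygen lone pair would still push density into the double bond and, mistakenly, that this would leave C4 the less electrophilic end, when such donation in fact makes the far carbon, C2, the electron-rich end. The forecaster thought that the trifluoromethyl group would offset this donation only in part. It expected the cyanomethyl member to have the lower barrier by a moderate margin.

Unless the sentence names something else, read every energy as electronic energy at ωB97M-V/def2-TZVP on geometries from B3LYP-D3(BJ)/def2-SVP in the gas phase and every barrier as measured from the separated molecules. On the order of the two members: the blind forecast that the cyanomethyl member would have the lower barrier holds: the barrier in electronic energy above the separated molecules at ωB97M-V/def2-TZVP//B3LYP-D3(BJ)/def2-SVP in the gas phase for the cyanomethyl member, 5.7 kcal/mol, is lower than that for the trifluoromethoxy member, 7.4 kcal/mol. The blind forecast of 2.5 kcal/mol for the gap by which the cyanomethyl member would lie below the other, both barriers taken in electronic energy above the separated molecules at ωB97M-V/def2-TZVP//B3LYP-D3(BJ)/def2-SVP in the gas phase, came out 0.8 kcal/mol too large, which counts as a hit. With the group on C4 swapped from cyanomethyl to trifluoromethoxy, the barrier in electronic energy above the separated molecules at ωB97M-V/def2-TZVP//B3LYP-D3(BJ)/def2-SVP in the gas phase of the trifluoromethoxy member lies 1.7 kcal/mol above that of the cyanomethyl member.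

Now the transition states. Bond orders are Wiberg bond orders in the IAO basis and charges are IAO charges, at B3LYP-D3(BJ)/def2-SVP. The group stands on C4. The bonds to ask about are C1-C4 and its partner C6-C2. At the transition state of the cyanomethyl member, C6-C2 and C1-C4 are about equally far along. For the other member, C6-C2 and C1-C4 are about equally far along at the transition state of the trifluoromethoxy member. As for the place on the path, the transition state is early in both members.

Next, the atom that carries the change: the charge on C4 at the transition state of the trifluoromethoxy member, -0.03 e, is more positive than that at the transition state of the cyanomethyl member, -0.18 e. The rest of the reacting core comes in one go: the two members are about the same in the mean share of their change in bond order that the two forming bonds have made, the charge on C6, the charge on C1, the charge on C2 and the synchronicity, all at the transition state.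

Where does the step end? The reaction energy in electronic energy between the separate, relaxed molecules of the two sides at ωB97M-V/def2-TZVP//B3LYP-D3(BJ)/def2-SVP in the gas phase for the cyanomethyl member, -78.5 kcal/mol, and that for the trifluoromethoxy member, -78.9 kcal/mol, are about the same.

A last look at the two barriers: the barrier in electronic energy above the separated molecules at B3LYP-D3(BJ)/def2-SVP in the gas phase for the cyanomethyl member, 2.8 kcal/mol, is lower than that for the trifluoromethoxy member, 4.6 kcal/mol.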